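All a forecaster has here is a pair of drawn structures with labelled atoms, and the list of bonds that change: `C[C:6](=[CH2:8])[CH2:9][S@:1](C)=[N:5]S(=O)(=O)c1ccncc1>>C[C:6]([CH2:8][N:5](S(=O)(=O)c1ccncc1)[S:1]C)=[CH2:9]`. Energies, distances and charges from the calculation stay hidden from it. The drawing can be read closely all the same. As drawn, from left to right, this step is a [2,3] rearrangement of an allyl sulfilimine to an N-allyl sulfenamide.

In the reactant, S1 carries a methyl group, a double bond to N5 and a single bond to C9. N5 bears a sulfonyl group, and that group is attached to a pyridine ring. The chain leaves sulfur through the methylene carbon C9 and reaches C6, which carries a methyl group. C6 is joined by a double bond to the methylene end C8. In the product, N5 is bonded to C8, to S1 and to the sulfonyl group, and S1 keeps its methyl group and its bond to N5. So C8-N5 forms and C9-S1 breaks. C6-C9 rises to a double bond, and C8-C6 and S1-N5 each drop to a single bond.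

The forecaster pictured one cyclic transition state in which C8 bonds to N5 while C9-S1 breaks. The forecaster reasoned that the step would trade a weak polarized sulfur-nitrogen bond for a strong carbon-nitrogen single bond, though in fact S1-N5 only drops to a single bond and the bond given up is C9-S1. The forecaster concluded that the driving force would be large. A strongly exothermic shift of this kind should have an early transition state. At such a point C8-N5 should still be long, and C9-S1 should be stretched only moderately beyond its normal length. The forecaster reasoned that the methyl group on C6 would stabilize partial positive character at the allylic carbon as the carbon-sulfur bond loosens. The forecaster argued that the sulfonyl group would lower the nucleophilicity of N5, and that it would keep the sulfur-carbon bond weak in the reactant. The forecaster concluded with one figure for the barrier, one distance for each of the two bonds and an early transition state.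

The calculation starts from the same structures, and the bond that breaks is the natural place to begin. The reactant has a C9-S1 distance of 1.88 Å at the reactant end of the path. The saddle point has a C9-S1 distance of 2.42 Å at the transition state. The forecast of 2.35 Å for C9-S1 proved 0.07 Å too short, which counts as a hit.

Now the bond that forms. The product has a C8-N5 distance of 1.47 Å at the product end of the path. At the saddle point the same pair of atoms shows a C8-N5 distance of 2.38 Å at the transition state. The forecast of 2.25 Å for C8-N5 proved 0.13 Å too short, which counts as a hit.

Distances give one view of the saddle point, and the electron distribution gives another. Charges are IAO charges and bond orders are Wiberg bond orders in the IAO basis, at B3LYP-D3(BJ)/def2-SVP. The two bonds named in the drawing carry a bond order of 0.26 for C8-N5 at the transition state and a bond order of 0.38 for C9-S1. The carbon chain between them has a bond order of 1.40 for C6-C9 and a bond order of 1.52 for C8-C6. The charges on the reacting atoms can be followed from one point to the other. The reactant has 0.86 e on S1 at the reactant end of the path, and the saddle point has 0.55 e on S1 at the transition state. For nitrogen the pair is -0.97 e on N5 at the reactant end of the path and -0.83 e on N5 at the transition state. The path has a single stage.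

Now the energies of the step. What follows is electronic energy at PBE0-D3(BJ)/def2-SVP on geometries from B3LYP-D3(BJ)/def2-SVP in the gas phase, with each barrier counted from the reactant at its lowest located minimum, wherever nothing else is named. Between the two ends of the path the calculation places a reaction energy of -26.4 kcal/mol at PBE0-D3(BJ)/def2-SVP//B3LYP-D3(BJ)/def2-SVP in the gas phase, in electronic energy, between the reactant and the product, each at its lowest located minimum. How high is the saddle point over the reactant? The barrier in electronic energy above the reactant at its lowest located minimum in the gas phase, always with the saddle point and the minima on both sides as optimised at B3LYP-D3(BJ)/def2-SVP, comes to 10.8 kcal/mol at B3LYP-D3(BJ)/def2-SVP, 11.8 kcal/mol at B3LYP/6-31G(d), 16.4 kcal/mol at M06-2X/6-31G(d), 21.2 kcal/mol at ωB97X-D/def2-TZVP and 14.2 kcal/mol at PBE0-D3(BJ)/def2-SVP. The blind forecast of 19.0 kcal/mol for the barrier in electronic energy above the reactant at its lowest located minimum at PBE0-D3(BJ)/def2-SVP//B3LYP-D3(BJ)/def2-SVP in the gas phase proved 4.8 kcal/mol too high.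

How far has each bond come at the saddle point? C8-N5 stands at 25% of its change in bond order at the transition state. C9-S1 stands at 55% of its change in bond order. On average the two forming and breaking bonds stand at 40% of their change in bond order. The blind forecast that the transition state would be early does not hold: this is a central transition state. A basis as small as def2-SVP describes oxidised sulfur poorly. With the geometries unchanged, a better level, ωB97M-V/def2-TZVP, gives this step a barrier of 21.5 kcal/mol and a reaction energy of -17.4 kcal/mol.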